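Let us put the step on the whiteboard and read the bonds off the drawing: `C[n:4]1c[c:5]([CH3:9])[cH:6][n:7]1>>C[N:4]1C=[C+:5][C@@H:6]([CH3:9])[N-:7]1`. On the left we have a five-membered ring with two adjacent nitrogens, one of them carrying a methyl group, and a second methyl group on a ring carbon. On the right that second methyl group sits on the neighbouring ring carbon. C5-C9 breaks and C9-C6 forms.

Atom by atom, the IAO charge, at B3LYP-D3(BJ)/def2-SVP, in e at the reactant end of the path, then at the transition state, then at the product end: C9 -0.39, -0.32, -0.37; C5 -0.07, -0.33, -0.33; C6 -0.08, 0.00, -0.02; N7 -0.25, -0.31, -0.20; N4 0.05, 0.12, 0.15.

C5 is the ring carbon that the migrating methyl group leaves, and on the right we draw it with a formal positive charge. For this atom the calculation finds the following: the largest shift toward negative charge among the labelled atoms on the way to the transition state is C5's: 0.26 e. Most of the shift in charge on the labelled atoms is done by the transition state.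

The Wiberg bond orders (IAO basis, at B3LYP-D3(BJ)/def2-SVP) of the bonds that change, again at the reactant end of the path, the transition state and the product end: C9-C6 0.00, 0.58, 0.99; C5-C9 1.04, 0.39, 0.02; C6-N7 1.52, 1.23, 0.96; N4-N7 1.23, 1.32, 1.60.

C9 is the carbon of the migrating methyl group, and C6 is the ring carbon that stands between C5 and the nitrogen N7 and bears one hydrogen. C5, the atom of the charge statement, sits next to the C9-C6 bond, joined in the drawing on the left to both of its ends. In the mode that belongs to the single imaginary frequency of 599i cm-1 at the transition state, C9-C6 has the largest share of the stretching of the two forming and breaking bonds: 57%.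

With the methyl group passing from one ring carbon to its neighbour, we come to the cost of the step, and the computed path has a barrier of 99.4 kcal/mol in electronic energy above the minimum at the reactant end of the path at ωB97M-V/def2-TZVP//B3LYP-D3(BJ)/def2-SVP in the gas phase.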